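`C[C@H:4](c1ncco1)[OH:5].C1CC[C:2](=[O:1])C1>>C[C:4](c1ncco1)=[O:5].C1CC[CH:2]([OH:1])C1`

`C[C@@H:4](c1ccoc1)[OH:5].C1CC[C:2](=[O:1])C1>>C[C:4](c1ccoc1)=[O:5].C1CC[CH:2]([OH:1])C1`

Read from left to right, both reactions drawn here are of one class: each is an uncatalysed transfer of two hydrogens from an alcohol to a carbonyl group.

One group separates the two drawings: the oxazol-2-yl member carries an oxazole ring on C4, and the 3-furyl member carries a furan ring there. Each of these rings has five atoms. In the oxazol-2-yl member the ring is attached through its carbon between nitrogen and oxygen; in the 3-furyl member it is attached through a carbon with no bond to the ring oxygen. Both alcohols are secondary: C4 also holds a methyl group, the hydrogen H4 and the oxygen O5, and O5 holds the hydrogen H5. The partner in both members is cyclopentanone, with its carbonyl carbon C2 double-bonded to O1. H4-C4 breaks and H4-C2 forms, carrying one hydrogen from carbon to carbon. O5-H5 breaks and H5-O1 forms, carrying the other from oxygen to oxygen. C4-O5 rises to a double bond and C2-O1 drops to a single bond. The varied ring is bonded directly to C4, an atom whose bond to H4 breaks, and none of its own atoms carries a label. Each member gives cyclopentanol and a methyl ketone bearing its ring.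

No lower barrier is named where the two lie within 1.0 kcal/mol; the kind of energy and the level stay the same throughout: electronic energy, at B3LYP-D3(BJ)/def2-SVP; for either member a barrier is the height above the separated molecules; the geometries come from the gas phase for both media.

In the gas phase the calculation gives 21.6 kcal/mol for the oxazol-2-yl member and 18.5 kcal/mol for the 3-furyl member; between the two lies a gap of 3.1 kcal/mol, the 3-furyl member being the lower.

The barriers in a conductor-like polarizable continuum model of toluene are 22.4 kcal/mol for the oxazol-2-yl member and 19.9 kcal/mol for the 3-furyl member; the gap is 2.5 kcal/mol, and the lower barrier is the 3-furyl member's.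

The oxazol-2-yl member's barrier moves by +0.8 kcal/mol from the gas phase to the conductor-like model of toluene, the 3-furyl member's by +1.4 kcal/mol; with its sign, as the 3-furyl member's barrier less the oxazol-2-yl member's, the gap reads -3.1 kcal/mol and then -2.5 kcal/mol: a move of 0.6 kcal/mol.

With 257 pairs of 234 reactions of this class counted, 1.4 kcal/mol is the median size of a barrier's move and 0.2 kcal/mol that of a gap's; eight of ten gaps move by 0.5 kcal/mol or less; of the 139 pairs whose gap is called in the gas phase, the order in the conductor-like model of toluene is the same in 124, the reverse in none and too close to call in 15; the class's count takes in this pair too.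

Should a further pair of this class come up, take the gap in the gas phase as the estimate of the gap in the conductor-like model of toluene, usually to within 0.5 kcal/mol; against a gap's 0.2 kcal/mol, a barrier's own median move is 1.4 kcal/mol: twice as much or more; these numbers leave aside how near the continuum model comes to the truth.

With 0.6 kcal/mol, the move of this pair's gap lies beyond the allowance of 0.5 kcal/mol; the pair's order holds: the 3-furyl member has the lower barrier in the gas phase and in the conductor-like model of toluene.

How often such an estimate holds was counted on some computed cases of the class; for further cases it may hold less often.

Outside that comparison, on the same geometries, the more reliable ωB97M-V/def2-TZVP gives gas-phase barriers of 31.6 kcal/mol for the oxazol-2-yl member and 27.8 kcal/mol for the 3-furyl member.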